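`CC(C)(C)[C:4](=[CH2:6])/[CH:5]=[CH:2]\[CH3:1]`

H1-C1 breaks and H1-C6 forms. That is the whole traffic in atoms: one hydrogen leaves the methyl end and lands on the methylene end.

I write the reactant down, `CC(C)(C)[C:4](=[CH2:6])/[CH:5]=[CH:2]\[CH3:1]`, and walk along its chain. C1 is bonded to C2. C2 is double-bonded to C5. C5 is single-bonded to C4. C4 is double-bonded to C6 and also carries the tert-butyl group. H1 sits on C1.

Now the product, `CC(C)(C)/[C:4]([CH3:6])=[CH:5]/[CH:2]=[CH2:1]`. The former H1 sits on C6, which has become a methyl group. The double bonds have moved along the chain. C1-C2 rises to a double bond. C5-C4 rises to a double bond. C2-C5 drops to a single bond. C4-C6 drops to a single bond. The tert-butyl group stays on C4 and takes no part in the bond changes. I commit to that: one hydrogen shifts from one end of the five-carbon chain to the other, and the diene is redrawn.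

The saddle point and the minima on both sides were optimised at B3LYP-D3(BJ)/def2-SVP. Every other level is a single point on those structures.

What is open? How high is the climb at the level of the geometries? What does each of the other levels make of this saddle point? What is the reaction energy from level to level?

Before any energy I fix the convention: energies are given in electronic energy at B3LYP-D3(BJ)/def2-SVP in the gas phase, unless something else is named, and a barrier is counted from the reactant at its lowest located minimum.

The barriers come next, one level after another. In the calculation, keeping the structures of the saddle point and of the minima on both sides as B3LYP-D3(BJ)/def2-SVP gave them, the barrier in electronic energy above the reactant at its lowest located minimum in the gas phase is 33.9 kcal/mol at B3LYP-D3(BJ)/def2-SVP, 35.9 kcal/mol at B3LYP/6-31G(d), 32.3 kcal/mol at PBE0-D3(BJ)/def2-SVP, 38.3 kcal/mol at ωB97M-V/def2-TZVP and 37.7 kcal/mol at ωB97X-D/def2-TZVP.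

Now the reaction energies, in the same order. At the geometry's own level I find a reaction energy of -2.4 kcal/mol in electronic energy between the separate, relaxed molecules of the two sides at B3LYP-D3(BJ)/def2-SVP in the gas phase. The next single point yields a reaction energy of -2.7 kcal/mol in electronic energy between the separate, relaxed molecules of the two sides at B3LYP/6-31G(d)//B3LYP-D3(BJ)/def2-SVP in the gas phase. Then comes a reaction energy of -2.4 kcal/mol in electronic energy between the separate, relaxed molecules of the two sides at PBE0-D3(BJ)/def2-SVP//B3LYP-D3(BJ)/def2-SVP in the gas phase. The fourth entry is a reaction energy of -1.5 kcal/mol in electronic energy between the separate, relaxed molecules of the two sides at ωB97M-V/def2-TZVP//B3LYP-D3(BJ)/def2-SVP in the gas phase. The fifth is a reaction energy of -1.9 kcal/mol in electronic energy between the separate, relaxed molecules of the two sides at ωB97X-D/def2-TZVP//B3LYP-D3(BJ)/def2-SVP in the gas phase.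

Only the shifts against the geometry's own level remain, in the same order. Going from B3LYP-D3(BJ)/def2-SVP to B3LYP/6-31G(d)//B3LYP-D3(BJ)/def2-SVP, in electronic energy in the gas phase, raises the barrier, counted from the reactant at its lowest located minimum, by 1.9 kcal/mol. Going from B3LYP-D3(BJ)/def2-SVP to PBE0-D3(BJ)/def2-SVP//B3LYP-D3(BJ)/def2-SVP, in electronic energy in the gas phase, lowers the barrier, counted from the reactant at its lowest located minimum, by 1.7 kcal/mol. Going from B3LYP-D3(BJ)/def2-SVP to ωB97M-V/def2-TZVP//B3LYP-D3(BJ)/def2-SVP, in electronic energy in the gas phase, raises the barrier, counted from the reactant at its lowest located minimum, by 4.3 kcal/mol. Going from B3LYP-D3(BJ)/def2-SVP to ωB97X-D/def2-TZVP//B3LYP-D3(BJ)/def2-SVP, in electronic energy in the gas phase, raises the barrier, counted from the reactant at its lowest located minimum, by 3.8 kcal/mol.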